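Let us begin with what the forecaster could see: the structures, the bonds that change, the level and the medium. What it could not see was any number of the calculation. We put the same drawing on the board: `c12[C@@H](CC[C@H](c2cccc1)c1ccc(c(c1)Cl)Cl)[N:9](CCC[CH2:6][Br:7])CCCC>>C1[C@H](c2c([C@@H](C1)[N+:9]1(CCC[CH2:6]1)CCCC)cccc2)c1ccc(Cl)c(c1)Cl.[Br-:7]`

In kind, the step is a displacement of bromide by an amine of the same chain, which closes a ring.

Let us read the drawing slowly. In the reactant, N9 carries three carbon groups: a butyl chain, a carbon of the fused ring system, and a four-carbon arm that ends in C6. That last carbon bears Br7, and the fused ring system also carries a dichlorophenyl group. N9-C6 forms and C6-Br7 breaks. The product holds a new ring of five atoms. Its formal positive charge sits on N9, and Br7 leaves as bromide.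

Now we follow the forecaster's thinking. The forecaster reasoned that the gas phase would offer nothing to stabilise the separating charges. It argued that closing a ring of five atoms should cost little. It thought the donating nitrogen and the large polarizable framework would lower the barrier. Against this, the forecaster reasoned that the groups on the nitrogen would hinder the attack. The tether should also fall short of a straight line through nitrogen, carbon and bromine. The forecaster concluded with a single value for the barrier.

The forecaster pictured a late transition state with much charge on the departing bromine. C6-Br7 should then be stretched well beyond its normal length. N9-C6 should be fairly advanced there, and it should stay above a normal ammonium bond to carbon. The forecaster reasoned that the constrained closure would keep N9-C6 from getting much shorter.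

We turn to the calculation.

Geometries and energies were computed with OrbMol v2 (a neural network potential).

For everything below, numbers mean gas-phase electronic energy, counted from the reactant-side minimum.

We take the height of the step now. The calculation arrives at a barrier that comes to 27.3 kcal/mol. The blind guess of 22.0 kcal/mol for the barrier was 5.3 kcal/mol too low. Over the whole step we have a reaction energy that comes to 5.4 kcal/mol between the path's two minima, with the products together as an ion pair. The barrier belongs to a single starting conformer.

Next we look at the two bonds on the board. Wiberg bond orders are those of GFN2-xTB.

Take the carbon-bromine bond. The reactant has C6-Br7 at 1.95 Å in the path's first minimum. The optimised saddle point has C6-Br7 measuring 2.48 Å at the transition state. The forecast of 2.50 Å for C6-Br7 proved 0.02 Å too long. That same structure carries a bond order of 0.56 for C6-Br7.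

Now the nitrogen-carbon bond. The product has N9-C6 measuring 1.53 Å at the path's product end. Back at the transition state we write down a bond order of 0.31 for N9-C6 in the transition state, and beside it N9-C6 measuring 2.06 Å in the transition structure. The guess of 2.10 Å for N9-C6 ended up 0.04 Å too long. The potential imitates ωB97M-V/def2-TZVPD. The uphill reaction energy belongs to the gas phase. A polar solvent stabilises the ammonium and bromide ions, and there such a ring closure runs downhill.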